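`COc1ccccc1[C:6]1=[C:1](C)[CH2:2][S@:9](=O)[O:8][CH2:4]1>>COc1ccccc1[C:6]([C:1](C)=[CH2:2])=[CH2:4].O=[S:9]=[O:8]`

`C[C:1]1=[C:6](c2c(F)c(F)c(F)c(F)c2F)[CH2:4][O:8][S@:9](=O)[CH2:2]1>>C[C:1]([C:6](c1c(F)c(F)c(F)c(F)c1F)=[CH2:4])=[CH2:2].O=[S:9]=[O:8]`

Each of the two reactions drawn here, read from left to right, is a retro-hetero-Diels-Alder loss of sulfur dioxide from a sultine to a diene.

Both the 2-methoxyphenyl member and the pentafluorophenyl member start from the same kind of six-membered ring, closed by C1, C2, S9, O8, C4 and C6. A double bond joins C1 and C6, and C2 and C4 are methylene carbons. S9 is bonded to C2 and to the ring oxygen O8, and it carries a second oxygen outside the ring; O8 is bonded to C4. A methyl group stands on C1 in both members. Two bonds break in each reaction, C2-S9 and C4-O8, and no bond forms between atoms that were apart. In the same step, C2-C1 rises to a double bond, C6-C4 rises to a double bond, O8-S9 rises to a double bond, and C1-C6 drops to a single bond. The one group that changes is the aryl ring on C6. In the 2-methoxyphenyl member, a methoxy group stands on the ring carbon next to the one bonded to C6; in the pentafluorophenyl member, each of the five other ring carbons carries a fluorine atom. C6 is an end of neither breaking bond, and it stands next to C4, an end of C4-O8. Each reaction gives two products: sulfur dioxide, made up of S9, O8 and the second oxygen, and a diene with the carbon chain C2, C1, C6, C4. This diene has methylene ends at C2 and C4, the methyl group on C1 and the aryl ring on C6.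

The energies at both levels rest on the geometries optimised at B3LYP-D3(BJ)/def2-SVP; at 1.0 kcal/mol or less a gap counts as too close to call; the two barriers have one kind of zero: the reactant at its lowest located minimum; all barriers here are electronic energies in the gas phase. At B3LYP-D3(BJ)/def2-SVP the barrier is 18.8 kcal/mol for the 2-methoxyphenyl member and 20.5 kcal/mol for the pentafluorophenyl member; between the two lies a gap of 1.7 kcal/mol, the 2-methoxyphenyl member being the lower. At B3LYP-D3(BJ)/def2-TZVP the calculation gives 15.1 kcal/mol for the 2-methoxyphenyl member and 16.7 kcal/mol for the pentafluorophenyl member, a gap of 1.6 kcal/mol with the 2-methoxyphenyl member as the lower. Going from B3LYP-D3(BJ)/def2-SVP to B3LYP-D3(BJ)/def2-TZVP, the barrier of the 2-methoxyphenyl member moves by -3.7 kcal/mol, that of the pentafluorophenyl member by -3.8 kcal/mol; taken as the pentafluorophenyl member's barrier less the 2-methoxyphenyl member's, the gap is +1.7 kcal/mol at B3LYP-D3(BJ)/def2-SVP and +1.6 kcal/mol at B3LYP-D3(BJ)/def2-TZVP, a move of 0.1 kcal/mol. Taking the counted pairs of the class together, 240 pairs of 221 reactions, a single barrier moves by a median of 4.4 kcal/mol, the gap of a pair by a median of 0.3 kcal/mol, signs left aside; eight of ten gaps keep within 1.0 kcal/mol; of the 117 pairs whose gap is called at B3LYP-D3(BJ)/def2-SVP, the order is kept at B3LYP-D3(BJ)/def2-TZVP by 105, turned round by none and too close to call for 12; this pair is one of those counted. For a further pair of this class, the estimate of the gap at B3LYP-D3(BJ)/def2-TZVP is the gap at B3LYP-D3(BJ)/def2-SVP, to within 1.0 kcal/mol in eight cases of ten; against a gap's 0.3 kcal/mol, a barrier's own median move is 4.4 kcal/mol: twice as much or more; what is counted is how the change of level carries through a pair, not the error of either level. The gap of this pair moves by 0.1 kcal/mol, which lies within the 1.0 kcal/mol of eight in ten; the 2-methoxyphenyl member has the lower barrier at B3LYP-D3(BJ)/def2-SVP and at B3LYP-D3(BJ)/def2-TZVP alike: the order holds.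

How often such an estimate holds was counted on some computed cases of the class; for further cases it may hold less often.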